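Which bonds have to be made and broken in `COC(=O)[C:8]1=[CH:5][C@H:2]2[C:3](=O)[O:10][C@@H:6]1[C:11](C)=[C:4]2C=O>>COC(=O)[c:8]1[cH:5][cH:2][c:4](C=O)[c:11](C)[cH:6]1.O=[C:3]=[O:10]`, and what does this step say for a further step of its class?

As drawn, from left to right, this step is a retro-Diels-Alder loss of carbon dioxide from the bicyclic adduct of a 2-pyrone and an alkyne.

Two bonds break, C2-C3 and C6-O10, and no pair of atoms that stands apart in the reactant is joined on the product side. The reactant `COC(=O)[C:8]1=[CH:5][C@H:2]2[C:3](=O)[O:10][C@@H:6]1[C:11](C)=[C:4]2C=O` is a bicycle: a six-membered carbon ring with a lactone bridge across it. C2 and C6 are the bridgeheads, each with one hydrogen. C2 bears the carbonyl carbon C3 and C6 bears the ring oxygen O10; C3 and O10 are bonded to each other, and C3 also carries a doubly bonded oxygen. Two carbon bridges link C2 and C6. In one, C5 stands on C2 and carries a hydrogen, C8 stands on C6 and carries the methyl ester group, and a double bond joins C5 to C8. In the other, C4 stands on C2 and carries the formyl group, C11 stands on C6 and carries the methyl group, and a double bond joins C4 to C11. On the product side stand `COC(=O)[c:8]1[cH:5][cH:2][c:4](C=O)[c:11](C)[cH:6]1`, a benzene ring of those six carbons, and carbon dioxide `O=[C:3]=[O:10]`, made of C3, O10 and the carbonyl oxygen. O10-C3 rises to a double bond. C2-C5, C2-C4, C8-C6 and C6-C11, drawn single in the reactant, gain double-bond character in the benzene ring; C5-C8 and C4-C11, drawn double there, are bonds of that ring as well. Each of C2 and C6 has four neighbours in the reactant and three in the benzene ring, one of them its hydrogen.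

Reaction energies are differences between the separate, relaxed molecules of the two sides; the comparison is of electronic energies in the gas phase; the geometries come from B3LYP-D3(BJ)/def2-SVP and stay the same at both levels. At B3LYP-D3(BJ)/def2-SVP this step's reaction energy is -43.9 kcal/mol; at ωB97M-V/def2-TZVP it is -40.5 kcal/mol; the shift is +3.4 kcal/mol. Within the class, over 367 counted steps, shifts run from +3.0 kcal/mol to +4.4 kcal/mol in eight cases of ten, with a median of +3.6 kcal/mol; this step is among those counted and lies inside that span. Given a further step of the class, the estimate of the reaction energy at ωB97M-V/def2-TZVP is the value at B3LYP-D3(BJ)/def2-SVP plus 3.6 kcal/mol, give or take 0.8 kcal/mol, as far as that span reaches from the median; what the margin covers is the shift's spread among the counted steps, not the error of either level. This step by the rule: -43.9 kcal/mol plus 3.6 kcal/mol comes to -40.3 kcal/mol; the value computed at ωB97M-V/def2-TZVP is -40.5 kcal/mol; the difference, 0.2 kcal/mol, is inside the margin.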